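Let us put the first structure on the board and simply look at it: `[H]/[C-:6]=[NH+:3]/[CH:4]1[O:5][C:2](=C)[NH:8]1`, or without the labels `[H]/[C-]=[NH+]/C1NC(=C)O1`. There is a four-membered ring in it. Its members are C4, O5, C2 and N8, so the ring holds two carbons, one oxygen and one nitrogen, and each carbon is bonded to both heteroatoms. C2 carries an exocyclic double bond to a methylene group. C4 carries one hydrogen and, outside the ring, N3. N3 is drawn with a hydrogen and a positive formal charge, and it is doubly bonded to C6, which is drawn with one hydrogen and a negative formal charge. What we have, then, is a pair of opposite formal charges side by side in the substituent, and a molecule that is neutral as a whole.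

The labels are carried from one step into the next, so that an atom has one label throughout. Where a molecule has several like atoms, which of them gets the label is our convention, no finding. From the first structure to the last, by the labels: C4-C6 is there at the end and was not at the start; C2-O5, C4-N3 and N8-C4 were there at the start and are not at the end; C2-C6 forms and breaks again on the way.

What do we want to know? Which bonds does each of the two steps change, and what molecule stands on the board after each? How far has each of those bonds come at its saddle point? How high is each barrier, and where does the top of the whole chain lie?

We take the first step. In step 1 C2-C6 forms and C2-O5 and C4-N3 break. Let us read that off the drawing. C6 is the carbon with the negative formal charge and C2 is the ring carbon with the methylene group; C2-C6 is a new bond between them. C2-O5 is one of the ring bonds; with it broken the ring is open. C4-N3 is the bond that holds the substituent on the ring carbon, and it breaks as well. The product is `[H]/[N:3]=[CH:6]/[C:2](=C)[NH:8][CH:4]=[O:5]`, plainly `[H]/N=C/C(=C)NC=O`. We see neither a ring nor a formal charge in this drawing. N3 is now the terminus of an imine, bonded to its hydrogen and doubly to C6. C6 is bonded to C2, C2 keeps its methylene group and N8, and N8 carries C4. C4-O5 rises to a double bond, so C4, its hydrogen and O5 make up a formyl group on N8.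

Now we need energies, and their conventions come with them. All energies here are electronic energies, without zero-point or thermal corrections, at B3LYP-D3/TZVP in the gas phase; a barrier counts from the side before its step, each molecule optimised on its own. A trained classifier tied each saddle point to its reaction in the RGD1 data set, which reports no path followed from any of them at a DFT level; the energies, at B3LYP-D3/TZVP, are the set's own; bond orders and charges are ours, at B3LYP-D3(BJ)/def2-SVP on its geometries. The calculation gives a barrier of 45.0 kcal/mol for step 1. Beside it stands a reaction energy of -76.3 kcal/mol for step 1, and for the way back a reverse barrier of 121.3 kcal/mol for step 1.

What does this saddle point look like? Bond orders are Wiberg bond orders in the IAO basis and charges are IAO charges, at B3LYP-D3(BJ)/def2-SVP on the data set's geometries. The optimised structure has lengths of 2.23 Å for C2-C6 and 1.77 Å for C2-O5 and 1.62 Å for C4-N3 at the saddle point of step 1. In bond orders we read a bond order of 0.38 for C2-C6 and a bond order of 0.54 for C2-O5. Then come a bond order of 0.73 for C4-N3 and a bond order of 1.15 for C4-O5.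

On to the second step, with the open-chain molecule as its reactant. In step 2 C4-C6 forms and C2-C6 and N8-C4 break. By its label, C4 is the formyl carbon on N8, and C6 is the imine carbon on C2. In the reactant C6 is bonded to C2, C2 to N8 and N8 to C4. At the saddle point the reacting atoms C4, C6, C2 and N8 form a ring of four atoms. With C2-C6 and N8-C4 broken and C4-C6 as a new bond, there are two molecules on the product side. One is `[H]/[N:3]=[CH:6]/[CH:4]=[O:5]`, plainly `[H]/N=C/C=O`: the imine carbon C6 is bonded to the formyl carbon C4, with N3 on one side and O5 on the other. The other is `C=[C:2]=[NH:8]`, plainly `C=C=N`: C2 between its methylene group and N8. N8-C2 rises to a double bond, so C2 holds two double bonds in a row.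

Computed for this step is a barrier of 96.4 kcal/mol for step 2. The products come with a reaction energy of 41.3 kcal/mol for step 2, and the back reaction has a reverse barrier of 55.1 kcal/mol for step 2. In the four-atom ring of the saddle point we find lengths of 1.79 Å for C4-C6 and 2.00 Å for C2-C6 and 1.61 Å for N8-C4 at the saddle point of step 2. The bond orders there are a bond order of 0.59 for C4-C6 and a bond order of 0.37 for C2-C6. Next to them we write a bond order of 0.68 for N8-C4 and a bond order of 1.60 for N8-C2.

Both steps are on the board now, and we can lay them end to end. The data set computed each step by itself, as a separate entry. Laying them end to end is our doing: one entry's product is the next entry's reactant, and its energies in the two entries agree within 0.05 kcal/mol. Nothing in the numbers says that a molecule would take this road.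

We begin with the barriers and how they sit on the heights. The largest barrier, 96.4 kcal/mol, is step 2's, and no rise to a later saddle point is larger: judged by electronic energy, step 2 is the slowest step of this chain. The slowest step of this chain is not its highest point: step 2 has the largest barrier, and the highest point is the saddle point of step 1. For the bookkeeping, the saddle point of step 2 lies 20.1 kcal/mol above the starting molecule: the product of step 1 lies 76.3 kcal/mol below the starting molecule, and step 2's barrier of 96.4 kcal/mol comes on top of that.

That leaves the top of this road and where it comes out. No point of this chain lies higher than the saddle point of step 1, 45.0 kcal/mol above the starting molecule. As for the balance, this chain ends 35.0 kcal/mol below the starting molecule.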